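All the forecaster had was a drawing of the two molecules and the bonds that change, plus the level of theory and the medium. It had no number from the calculation, neither an energy nor a distance. The step as drawn is `Clc1ccc([C@@H:1]([CH:5]=[CH2:7])[S:6][C:9]#[N:2])cc1>>Clc1ccc(/[CH:1]=[CH:5]\[CH2:7][N:2]=[C:9]=[S:6])cc1`. As drawn, from left to right, this step is a [3,3]-sigmatropic rearrangement of an allylic cyanate or thiocyanate to an isocyanate or isothiocyanate.

Read the left side as you would any substrate. C1 is the benzylic carbon: it carries the chlorophenyl ring, S6 and the vinyl group made of C5 and C7. S6 carries the cyano group of C9 and N2. On the right side N2 is bonded to C7, and the double bond lies between C1 and C5, next to the aryl ring. So S6-C1 breaks and N2-C7 forms, while C5-C7 drops to a single bond, N2-C9 drops from a triple to a double bond, and C1-C5 and C9-S6 each rise to a double bond. At the transition state the reacting atoms form a ring of six atoms: C1, C5, C7, N2, C9 and S6.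

The forecaster reasoned that the aryl ring should stabilise the partly broken S6-C1 bond. It thought that conjugation of the new double bond with the ring should help as well. The forecaster reasoned that the rigid cyano group should add some geometric cost to the ring, and it guessed a figure for the barrier with that cost in mind. The forecaster pictured S6-C1 as stretched a good deal and N2-C7 as still long at the saddle point. It reasoned that the large size of the sulfur atom would show in the length of the breaking bond, and it guessed a distance for each of the two bonds. The forecaster concluded that the changes in bond order would be roughly balanced, and it judged the transition state central.

Now the calculation, starting with the energy. Energies are given in electronic energy at ωB97M-V/def2-TZVP//B3LYP-D3(BJ)/def2-SVP in the gas phase and a barrier is counted from the minimum at the reactant end of the path, unless something else is named. Over the whole step the calculation gives a reaction energy that comes to -5.5 kcal/mol between the minima at the two ends of the path, in electronic energy at ωB97M-V/def2-TZVP//B3LYP-D3(BJ)/def2-SVP in the gas phase. The climb itself comes out as a 26.4 kcal/mol barrier above the minimum at the reactant end of the path, in electronic energy at ωB97M-V/def2-TZVP//B3LYP-D3(BJ)/def2-SVP in the gas phase. The blind forecast of 24.0 kcal/mol for the barrier in electronic energy above the minimum at the reactant end of the path at ωB97M-V/def2-TZVP//B3LYP-D3(BJ)/def2-SVP in the gas phase came out 2.4 kcal/mol too low.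

Next come the distances, and the sulfur side is the place to start. Sulfur and the benzylic carbon begin with S6-C1 at 1.90 Å at the reactant end of the path. The optimised transition state has S6-C1 at 2.72 Å at the transition state. The forecast of 2.40 Å for S6-C1 came out 0.32 Å too short.

On the nitrogen side the new bond finishes as N2-C7 at 1.42 Å at the product end of the path. The optimised transition state has N2-C7 at 2.24 Å at the transition state. On this distance, the forecast of 2.10 Å for N2-C7 came out 0.14 Å too short, which counts as a hit.

Now for how far each bond has come. By bond order is meant the Wiberg bond order in the IAO basis, by charge the IAO charge, at B3LYP-D3(BJ)/def2-SVP. The forming and breaking bonds show a bond order of 0.24 for N2-C7 at the transition state and a bond order of 0.27 for S6-C1. Around the ring the calculation also has a bond order of 1.50 for C9-S6 and a bond order of 2.43 for N2-C9. On the carbon side of the ring stand a bond order of 1.44 for C1-C5 and a bond order of 1.50 for C5-C7.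

The charges on the atoms of the breaking bond come next. Sulfur carries 0.21 e on S6 at the reactant end of the path, and then -0.05 e on S6 at the transition state. The benzylic carbon has -0.15 e on C1 at the reactant end of the path, and then -0.05 e on C1 at the transition state. Then the atoms of the forming bond. The nitrogen has -0.23 e on N2 at the reactant end of the path, and then -0.31 e on N2 at the transition state. The vinyl end has -0.27 e on C7 at the reactant end of the path, and then -0.15 e on C7 at the transition state.

Back to the progress of the two main bonds. N2-C7 has covered 24% of the way to its product bond order, and S6-C1 has covered 70% of the way to its product bond order. These two changes are less balanced than the forecaster expected. At the transition state, N2-C7 is less advanced than S6-C1. Along the path S6-C1 changes before N2-C7, and the path has a single stage. On average the two forming and breaking bonds stand at 47% of their change in bond order at the transition state, with a synchronicity of 0.51 at the transition state. The blind forecast that the transition state would be central holds: the saddle point is central.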